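`Br[C:5]([CH:3]=[CH2:9])=[CH2:8].COC[CH:7]=[O:6]`

The ring of atoms in which the bonds change has six members: C8, C5, C3 and C9 from the diene, C7 and O6 from the aldehyde. The diene is a bromine-substituted butadiene, `C=CC(=C)Br`, labelled `Br[C:5]([CH:3]=[CH2:9])=[CH2:8]`. Its four carbons make an open chain with C8 and C9 as the two terminal methylene carbons and C5 and C3 as the two inner carbons. Bromine sits on C5, and C3 bears one hydrogen. The terminal carbon C8 is therefore attached to the bromine-bearing carbon, while C9 is attached to the carbon bearing hydrogen. The aldehyde is methoxyacetaldehyde, `COCC=O`, labelled `COC[CH:7]=[O:6]`. C7 is its carbonyl carbon and O6 its carbonyl oxygen. C7 carries one hydrogen and a methoxymethyl group, in which a methylene carbon is linked through an ether oxygen to a methyl group.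

At one end of the diene, the new bond C8-C7 forms between the terminal carbon and the carbonyl carbon. At the other end, the new bond C9-O6 forms between the terminal carbon and the carbonyl oxygen. Two bonds form, and none breaks as drawn. Within the diene, C8-C5 drops to a single bond, C3-C9 drops to a single bond, and C5-C3 rises to a double bond. In the aldehyde, C7-O6 drops to a single bond. The transition state is endo.

The product is `COC[C@H]1CC(Br)=CCO1`, labelled `COC[C@H:7]1[CH2:8][C:5](Br)=[CH:3][CH2:9][O:6]1`, a six-membered cyclic ether with one double bond in the ring. Bromine stays on C5, and C3 keeps its hydrogen. C8 is now a ring methylene between C5 and C7, and C9 is a ring methylene between C3 and O6. The methoxymethyl group stays on C7, which is attached to the ring oxygen O6 and is drawn as a stereocentre.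

30 reactions that we have computed ourselves make up a card of this reaction's class: each, as drawn, a hetero-Diels-Alder reaction of a diene with a heterodienophile, each with a path that joins its two ends; all of them are computed here along the path that takes the endo approach, and pair a 2-substituted open-chain diene with an aliphatic aldehyde. Energies are electronic energies at ωB97M-V/def2-TZVP//B3LYP-D3(BJ)/def2-SVP in the gas phase; a barrier counts from the separated molecules. On the card the middle eight tenths of the barriers run from 19.1 kcal/mol to 29.4 kcal/mol, around a median of 27.0 kcal/mol. The card's test on itself: each member is left out in turn and given the median of the others; the mean absolute error is 2.6 kcal/mol, and 60% of the estimates lie within two kcal/mol. Left out in its turn, this reaction is given 27.0 kcal/mol. Calculated, the barrier is 20.9 kcal/mol. This barrier lies inside the span in which eight of ten of the card's barriers lie. The estimate missed by 6.1 kcal/mol, too high; that is larger than the card's mean error of 2.6 kcal/mol. At the saddle point, C8-C7 measures 2.03 Å to 2.10 Å in eight of ten of the card's reactions, 2.06 Å by the card's estimate and 2.03 Å in the calculation; C9-O6 measures 1.95 Å to 2.04 Å in eight of ten of the card's reactions, 2.00 Å by the card's estimate and 2.05 Å in the calculation. The saddle point is central, judged by how far the bond changes have come.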